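In the reaction `C[C:9](=[O:6])[C@@H:3](CC#N)[SiH3:7]>>C/[C:9]([O:6][SiH3:7])=[CH:3]\CC#N`, the bond to be made is Si7-O6 and the bond to be broken is Si7-C3. As drawn, from left to right, this step is a 1,3-shift of a silyl group from carbon to oxygen. The reactant is a ketone: C9 carries a methyl group, is double-bonded to O6 and is joined to C3. C3 is a stereocentre with four different partners: C9, Si7, one hydrogen and a cyanomethyl chain, whose methylene end links it to the cyano group. Si7 bears three hydrogens. The product is a silyl enol ether, in which O6 bridges C9 and Si7. C3-C9 rises to a double bond, and C9-O6 drops to a single bond. C3 now carries one hydrogen and the cyanomethyl chain, and it is no longer a stereocentre. Across the new double bond, the methyl group on C9 and the cyanomethyl chain on C3 are drawn cis to each other. One set of geometries, optimised at B3LYP-D3(BJ)/def2-SVP, serves both levels; the energies are electronic, in the gas phase; reaction energies are differences between the reactant and the product, each at its lowest located minimum. This step's reaction energy reads -10.9 kcal/mol at M06-2X/def2-TZVP and -8.0 kcal/mol at ωB97M-V/def2-TZVP; that is a shift of +2.9 kcal/mol. Among the 203 steps counted for this class, the shift has a median of +2.9 kcal/mol, eight of ten from +2.5 kcal/mol to +3.4 kcal/mol; this step is among those counted and lies inside that span. As to a further step of the class, add 2.9 kcal/mol to its reaction energy at M06-2X/def2-TZVP to estimate the one at ωB97M-V/def2-TZVP, with a margin of 0.5 kcal/mol, that span's farthest reach from its median; the margin tells how well the one level can stand in for the other in this class, not how accurate either is. On this step -10.9 kcal/mol plus 2.9 kcal/mol gives -8.0 kcal/mol, which is the value computed at ωB97M-V/def2-TZVP to the tenth.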